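On the board stand `C[NH:15][N+:8]([O-:14])([C:11](N)=O)[CH3:3]>>C[NH:15][N:8]=[O:14].N[C:11](=O)[CH3:3]` and, next to it, `[H]/[N:13]=[CH:6]/[O:1][C:7](C)(C#N)[CH3:5]>>C[C:7](C#N)=[CH2:5].[NH2:13][CH:6]=[O:1]`. Which stands higher, the barrier of the first reaction, where a methyl group passes from a charged nitrogen to an amide carbon and acetamide parts from a nitroso compound, or that of the second reaction, where a hydrogen passes from a methyl carbon to an imine nitrogen and an alkene nitrile parts from formamide, and by how much, counted in electronic energy and in free energy?

Let us read the first reaction slowly, beginning left of the arrow. The reactant is a small open chain with no ring anywhere in it, and everything hangs on one nitrogen, N8, which carries four bonds and a formal positive charge. Around N8 we count four neighbours. O14 is an oxygen with a formal negative charge. C3 is a plain methyl carbon. C11 is the carbonyl carbon of a primary amide group, with its own oxygen and its own amino group. N15 bears one hydrogen and a methyl group, a methylamino group attached through its nitrogen. The two formal charges cancel, so the molecule is neutral overall.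

Right of the arrow stand two molecules. One is a nitroso compound: N8 now has just N15 and O14 for neighbours, and N15 keeps its hydrogen and its methyl group. The other is acetamide, in which C11 keeps the amide oxygen and the amino group and has C3 as its methyl group. Now we read off what has changed. N8-C3 breaks. N8-C11 breaks. C3-C11 forms, and it is the one new bond between heavy atoms on the page. N8-O14 rises to a double bond, and the two formal charges are gone on the right. In words, the methyl group and the amide group both part from the charged nitrogen and end up bonded to each other, while that nitrogen stays with its oxygen and its methylamino group. The amide oxygen and the amino group on C11 are unlabelled and stand unchanged on both sides. At the transition state three of the five named atoms form a ring, and a bond that changes lies outside it.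

Turn now to the second reaction, again from the left. This reactant is an open chain too, and its spine runs from N13 through C6 and O1 to C7. N13 bears one hydrogen and a double bond to C6. C6 bears one hydrogen and a single bond to O1. O1 links C6 to C7, and C7 has no hydrogen of its own: its neighbours are O1, a cyano group, a methyl group and the methyl carbon C5. H5 is our name for the one hydrogen of C5 that moves.

Right of the arrow stand again two molecules. One is an alkene nitrile, with C7 joined to C5 by a double bond, a methylene end at C5, and the methyl and cyano groups on C7. The other is formamide, in which N13 carries two hydrogens, the former H5 among them, and C6 carries O1 by a double bond. The changes read like this. N13-H5 forms. C5-H5 breaks. C7-O1 breaks. C7-C5 rises to a double bond. C6-O1 rises to a double bond. N13-C6 drops to a single bond. Reading along N13, C6, O1, C7, C5 and H5, we walk the ring of six atoms that the reacting atoms form at the transition state. The cyano group and the other methyl group on C7 stand unchanged on both sides.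

Now the two drawings side by side. Each reactant holds eight heavy atoms and no ring, and each is neutral overall. Each right-hand side holds two neutral molecules, and one of the two is in each case a small amide. In each reaction one bond forms and two bonds break. The drawings part in the atoms they hold and in what they build. The first reaction has three nitrogens and two oxygens, a nitrogen-nitrogen bond and formal charges on its left side; the second reaction has two nitrogens and one oxygen, a cyano group and no formal charges there. The new bond of the first reaction joins two carbons, and the new bond of the second reaction joins a nitrogen to a hydrogen. The first reaction ends with a nitroso group, the second reaction with a carbon-carbon double bond.

Setting the methyl move beside the hydrogen move, we note that in the second reaction a hydrogen is among the atoms whose bonds form or break, in the first reaction none is; both start from one molecule and end as more than one; the two are paired because their electronic barriers lie within 5.0 kcal/mol, their heavy atoms within three, they share no molecule and are not of one class.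

Each barrier is counted from the minimum at the reactant end of the path; all stand at ωB97M-V/def2-TZVP on geometries from B3LYP-D3(BJ)/def2-SVP in the gas phase. Temperature 298.15 K; zero-point and thermal terms from a frequency calculation at B3LYP-D3(BJ)/def2-SVP.

The barrier of the first reaction, kind by kind, in kcal/mol: 46.2 (electronic energy), 43.5 (with zero-point energy), 43.9 (enthalpy), 43.1 (free energy, harmonic, 1 atm), 43.1 (free energy, low modes after Grimme, 1 M).

From electronic energy to free energy, the second reaction's barrier in kcal/mol reads 44.2 (electronic energy), 39.9 (zero-point energy added), 39.8 (enthalpy), 39.8 (free energy, harmonic, 1 atm), 40.0 (free energy, low modes after Grimme, 1 M).

Each drawing has one molecule on the left of its arrow. From 1 atm to 1 M neither free-energy barrier moves: in each reaction one species becomes one saddle point. What is left of the last step once the standard state is set aside, 0.0 in the first reaction and +0.2 kcal/mol in the second, is the low modes' treatment after Grimme.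

The first reaction's barrier is the higher in both: by 2.0 kcal/mol in electronic energy and by 3.1 kcal/mol in free energy (low modes after Grimme, 1 M), a gap wider by 1.1 kcal/mol. Step by step, the first reaction's barrier less the second's changes by +1.6 with zero-point energy, by +0.5 on the way to enthalpy, by -0.8 on the way to free energy and by -0.2 kcal/mol in the last step: together +1.1 kcal/mol, from +2.0 kcal/mol in electronic energy to +3.1 kcal/mol in free energy (low modes after Grimme, 1 M); a plus raises the first reaction's barrier against the second's. The largest of the four parts is that of zero-point energy; among pairs of this kind (a hydrogen at the changing bonds in one reaction alone; both from one molecule to more than one) drawn as this one is, computed alike, in which one step leads at all, it is that step in 81 of every 100; zero-point energy and the step to free energy pull against each other. Adding zero-point energy moves the second reaction's barrier by -4.3 and the first reaction's by -2.7 kcal/mol: the second reaction's step is the lower by 1.6 kcal/mol.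

In the second reaction as drawn, C5-H5 sits on a methyl carbon joined to C7, at the opposite end of the chain from N13. The first reaction has nine modes above 2,500 cm-1 in the reactant and nine at the saddle point; the second has eight and seven; in both the first count equals the number of bonds to hydrogen atoms; C5-H5, the one bond to hydrogen that breaks in the second reaction, stands beside one such mode that is missing at its saddle point; the first reaction has no bond to hydrogen that breaks and keeps every such mode.

Read across both drawings, with the bonds to hydrogen on one side and everything else on the other, the modes above 2,500 cm-1 move the first reaction's barrier by +0.5 and the second's by -4.7 kcal/mol: the second reaction's part is the lower by 5.2 kcal/mol; all other modes together move the first's by -3.2 and the second's by +0.4 kcal/mol.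

With our methyl move and our hydrogen move on the board, in this pair, as in 82 of 100 of its kind, the lower zero-point step is that of the reaction with a hydrogen among the atoms whose bonds form or break; here every pair of the kind is counted, whichever step leads, and only the two zero-point steps are compared. Stretches of bonds to hydrogen make up the modes above 2,500 cm-1; the second reaction's saddle point has one such stretch fewer than the reactant, that of the bond to hydrogen that breaks, and that stretch's zero-point energy comes off the barrier; the modes above 2,500 cm-1 put 5.2 kcal/mol between the two zero-point steps, and all other modes together take back 3.6 kcal/mol of it.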